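`C[C:7](C)=[N+:8]=[N-:5].Brc1ccc(C[C:1]#[CH:6])cc1`

Five atoms make up the ring in which the bonds change at the saddle point: C7, N8, N5, C1 and C6, labelled in `C[C:7](C)=[N+:8]=[N-:5].Brc1ccc(C[C:1]#[CH:6])cc1>>C[C:7]1(C)[N:8]=[N:5][C:1](Cc2ccc(Br)cc2)=[CH:6]1`. As drawn, from left to right, this step is a 1,3-dipolar cycloaddition of a diazo compound to an alkyne.

What do the drawn structures demand? On the left, C7 carries two methyl groups and is doubly bonded to N8, which bears the positive formal charge, and N8 is doubly bonded to N5, which bears the negative one. In the other molecule, C1 and C6 are joined by a triple bond; C1 carries a methylene group attached to a benzene ring with bromine on it, and C6 carries hydrogen. Two bonds form, C7-C6 and N5-C1, and the product has a ring of five atoms. C7-N8 drops to a single bond. C6-C1 is drawn as a double bond in the product.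

Where do the structures of this step come from? The saddle point and the minima on both sides were optimised at B3LYP-D3(BJ)/def2-SVP, and each other level is a single point on those geometries. For the energies of this step, energies are given in electronic energy at B3LYP-D3(BJ)/def2-SVP in the gas phase and a barrier is counted from the separated molecules, unless something else is named.

Which way does each single point take the barrier, and by how much? For the first of them, from B3LYP-D3(BJ)/def2-SVP to B3LYP/6-31G(d)//B3LYP-D3(BJ)/def2-SVP the barrier, counted from the separated molecules, rises by 6.1 kcal/mol; both barriers are in electronic energy in the gas phase. Next comes the level with the name of the geometry's own and another basis set, and from B3LYP-D3(BJ)/def2-SVP to B3LYP-D3(BJ)/def2-TZVP//B3LYP-D3(BJ)/def2-SVP the barrier, counted from the separated molecules, rises by 2.1 kcal/mol; both barriers are in electronic energy in the gas phase. The third single point stays on that basis set with another functional: from B3LYP-D3(BJ)/def2-SVP to M06-2X/def2-TZVP//B3LYP-D3(BJ)/def2-SVP the barrier, counted from the separated molecules, rises by 4.9 kcal/mol; both barriers are in electronic energy in the gas phase. The fourth uses that basis set too, with a further functional: from B3LYP-D3(BJ)/def2-SVP to ωB97M-V/def2-TZVP//B3LYP-D3(BJ)/def2-SVP the barrier, counted from the separated molecules, rises by 3.0 kcal/mol; both barriers are in electronic energy in the gas phase.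

How high, then, is the barrier at each of these levels? Keeping the structures of the saddle point and of the minima on both sides as B3LYP-D3(BJ)/def2-SVP gave them, the barrier in electronic energy above the separated molecules in the gas phase is 8.9 kcal/mol at B3LYP-D3(BJ)/def2-SVP, 15.0 kcal/mol at B3LYP/6-31G(d), 11.0 kcal/mol at B3LYP-D3(BJ)/def2-TZVP, 13.8 kcal/mol at M06-2X/def2-TZVP and 11.9 kcal/mol at ωB97M-V/def2-TZVP.

And what lies between the two sides of the step? The step comes with a reaction energy that comes to -57.7 kcal/mol between the separate, relaxed molecules of the two sides, in electronic energy at B3LYP-D3(BJ)/def2-SVP in the gas phase. The first single point carries a reaction energy that comes to -54.0 kcal/mol between the separate, relaxed molecules of the two sides, in electronic energy at B3LYP/6-31G(d)//B3LYP-D3(BJ)/def2-SVP in the gas phase. Next stands a reaction energy that comes to -52.7 kcal/mol between the separate, relaxed molecules of the two sides, in electronic energy at B3LYP-D3(BJ)/def2-TZVP//B3LYP-D3(BJ)/def2-SVP in the gas phase. The third has a reaction energy that comes to -55.4 kcal/mol between the separate, relaxed molecules of the two sides, in electronic energy at M06-2X/def2-TZVP//B3LYP-D3(BJ)/def2-SVP in the gas phase. Last stands a reaction energy that comes to -61.0 kcal/mol between the separate, relaxed molecules of the two sides, in electronic energy at ωB97M-V/def2-TZVP//B3LYP-D3(BJ)/def2-SVP in the gas phase.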